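The groups on and next to the reacting atoms can be read from the labelled reaction `O=c1o[cH:1][cH:7][cH:9][cH:5]1.CCS[CH:4]=[CH2:3]>>CCS[C@H:4]1[C@H:1]2OC(=O)[C@H:5]([CH:9]=[CH:7]2)[CH2:3]1`. The step drawn here, read from left to right, is a Diels-Alder reaction of a 2-pyrone with an alkene. One reactant, `O=c1[cH:5][cH:9][cH:7][cH:1]o1`, is a six-membered ring of five carbons and one oxygen, with a carbonyl group on the ring carbon beside that oxygen. The other four ring carbons form the chain C1, C7, C9, C5, each carrying one hydrogen. C1, at one end of this chain, is bonded to the ring oxygen; C5, at the other end, is bonded to the carbonyl carbon. The other reactant, `[CH2:3]=[CH:4]SCC`, is ethyl vinyl sulfide: C4 is the alkene carbon bearing the sulfur atom with its ethyl group, and C3 is the methylene end. The product, `CCS[C@@H:4]1[CH2:3][C@H:5]2[CH:9]=[CH:7][C@@H:1]1OC2=O`, is a single bridged molecule. Two bonds are new in it: C1-C4 joins the oxygen-bearing end of the chain to the sulfur-bearing alkene carbon, and C5-C3 joins the carbonyl-side end to the methylene end. No bond is gone altogether. C3-C4 drops to a single bond, as do C7-C1 and C5-C9, and C9-C7 rises to a double bond. C1 and C5 are the bridgeheads of the product, linked by three bridges of two atoms each: the ring oxygen with the carbonyl carbon, C7 with C9, and C4 with C3. C4, C1 and C5 are stereocentres as drawn. The class is one in which two molecules become one; energies, geometries and harmonic frequencies alike come from B3LYP-D3(BJ)/def2-SVP, gas phase; the two reaction energies told here are taken between the separate, relaxed molecules of the two sides, as the product side's energy less the reactant side's. In electronic energy the reaction energy is -23.9 kcal/mol, with zero-point energy -19.1 kcal/mol: this step's correction comes to +4.8 kcal/mol. Every vibration keeps some energy even at absolute zero, its zero-point energy; where two molecules join, part of their translation and rotation turns into new vibrations, which add to the product side's zero-point energy. Over all 22,029 computed steps in which two molecules become one, whatever their class, none larger than 28 non-hydrogen atoms, around a median of +4.5 kcal/mol, four in five of the corrections lie from +3.4 kcal/mol to +5.6 kcal/mol; for a step whose class is not counted, that gives: electronic reaction energy plus 4.5 kcal/mol, margin 1.1 kcal/mol. That count is mostly of cycloadditions, though, and a whole class of any kind can lie outside its margin. For the 317 steps counted in this class alone the correction has a median of +4.5 kcal/mol and spans +4.1 kcal/mol to +4.9 kcal/mol in four cases of five; this step's own correction lies inside that range. The reaction energy with zero-point energy of a further step of this class is estimated by its electronic reaction energy plus 4.5 kcal/mol, the margin being 0.4 kcal/mol, as far as that range reaches from the median; it is the correction's spread that the margin measures: how accurate the reaction energy is at this level is another matter. For this step the coarser estimate is -19.4 kcal/mol, the computed value -19.1 kcal/mol: 0.3 kcal/mol away, inside the coarser rule's margin of 1.1 kcal/mol. With the class known, -23.9 kcal/mol plus 4.5 kcal/mol comes to -19.4 kcal/mol, which leaves 0.3 kcal/mol to the computed -19.1 kcal/mol, inside the class's margin of 0.4 kcal/mol; here the two rules come equally near.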